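`C[C@H:4](C(F)(F)F)/[CH:8]=[CH:5]\[CH:1]=[CH2:3]`

Question: the hydrogen H4 of a dienyl carbon that bears a methyl and a trifluoromethyl group can move to the far end of the diene in two ways; which of the two paths has which barrier, and what sets their transition states apart?

Begin with the drawn structures. In the starting material `C[C@H:4](C(F)(F)F)/[CH:8]=[CH:5]\[CH:1]=[CH2:3]` the carbon C4 carries four different things: a methyl group, a trifluoromethyl group, the hydrogen H4 and the chain that runs through C8, C5 and C1 to the methylene end C3. The second path is written from the mirror image at C4, `C[C@@H:4](C(F)(F)F)/[CH:8]=[CH:5]\[CH:1]=[CH2:3]`, but either enantiomer can take either path. The bonds that change carry identical labels in both. H4-C4 breaks. H4-C3 forms. C4-C8 rises to a double bond and so does C5-C1. C8-C5 drops to a single bond and so does C1-C3. The fork lies in the new C4-C8 double bond. The EZ-alkenes path ends at `[CH3:3]/[CH:1]=[CH:5]\[CH:8]=[C:4](/C)C(F)(F)F`, where the methyl group stands on the same side as C5. The ZZ-alkenes path ends at `C/C=C\C=C(\C)C(F)(F)F`, where the trifluoromethyl group stands on that side.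

From the structures alone, the forecaster reasoned that the electronic demands of the shift would be identical in the two paths. It reasoned that the difference should lie in which group on C4 has to take the inner place next to the chain. The forecaster judged that the trifluoromethyl group would need more room there than the methyl group. The forecaster expected that the EZ-alkenes path would therefore have the lower barrier.

For every energy that follows, barriers are counted from the reactant at its lowest located minimum; unless something else is named they are given in electronic energy, in the gas phase, at ωB97M-V/def2-TZVP//B3LYP-D3(BJ)/def2-SVP. On the order of the two barriers: the blind forecast that the EZ-alkenes path would have the lower barrier holds: the barrier in electronic energy above the reactant at its lowest located minimum at ωB97M-V/def2-TZVP//B3LYP-D3(BJ)/def2-SVP in the gas phase on the EZ-alkenes path, 40.4 kcal/mol, is lower than that on the ZZ-alkenes path, 41.7 kcal/mol. The blind forecast of 2.0 kcal/mol for the gap by which the EZ-alkenes path would lie below the other, both barriers taken in electronic energy above the reactant at its lowest located minimum at ωB97M-V/def2-TZVP//B3LYP-D3(BJ)/def2-SVP in the gas phase, came out 0.7 kcal/mol too large, which counts as a hit.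

Set against each other, the barrier in electronic energy above the reactant at its lowest located minimum at ωB97M-V/def2-TZVP//B3LYP-D3(BJ)/def2-SVP in the gas phase of the EZ-alkenes path lies 1.3 kcal/mol below that of the ZZ-alkenes path. In the verdict of the calculation, the EZ-alkenes path is favoured over the ZZ-alkenes path, of the paths computed.

Now to the transition states themselves. For what follows, charges are IAO charges and bond orders are Wiberg bond orders in the IAO basis, at B3LYP-D3(BJ)/def2-SVP. As to the place of the saddle point on the way, the transition state is central in both paths. The moving hydrogen sits between its two carbons: H4-C3 at the EZ-alkenes transition state, 1.41 Å, and H4-C4, 1.44 Å, are about the same. In terms of progress, H4-C4 and H4-C3 are about equally far along at the EZ-alkenes transition state. The other saddle point is next: H4-C3 at the ZZ-alkenes transition state, 1.40 Å, is shorter than H4-C4, 1.46 Å, and H4-C4 and H4-C3 are about equally far along at the ZZ-alkenes transition state. Side by side, the two paths are about the same in the H4-C3 distance, the H4-C4 distance, the charge on H4, the charge on C4 and the charge on C3, all at the transition state.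

What differs beyond the barriers is the product side. Computed for the two dienes, the reaction energy in electronic energy between the separate, relaxed molecules of the two sides at ωB97M-V/def2-TZVP//B3LYP-D3(BJ)/def2-SVP in the gas phase on the EZ-alkenes path, -1.7 kcal/mol, is lower than that on the ZZ-alkenes path, 1.3 kcal/mol.

One further check uses the level of the geometries. There, the barrier in electronic energy above the reactant at its lowest located minimum at B3LYP-D3(BJ)/def2-SVP in the gas phase on the ZZ-alkenes path, 37.2 kcal/mol, and that on the EZ-alkenes path, 36.6 kcal/mol, are about the same.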